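`C[BH-:9](C)[N+:4](c1cccc(Cl)c1)=[CH2:7]>>C[B:9](C)[N:4](c1cccc(Cl)c1)[CH3:7]`

`COC(=O)C[N+:4]([BH-:9](C)C)=[CH2:7]>>COC(=O)C[N:4]([B:9](C)C)[CH3:7]`

The pair shown is made of two reactions of a single class: from left to right as drawn, a hydride shift from boron to carbon in the Lewis adduct of a borane and an imine each time.

The single change between the two structures is the group on N4: a 3-chlorophenyl ring in the 3-chlorophenyl member, a (methoxycarbonyl)methyl group in the (methoxycarbonyl)methyl member. On the left-hand side of each reaction stands one molecule with two formal charges: N4 is positive and joined by a double bond to the methylene carbon C7 and by a single bond to B9, and B9 is negative and carries H9. On the right-hand side stands one molecule with no formal charges: C7 and H9 belong to a methyl group on N4, and B9 is bonded to three atoms, N4 and two methyl carbons. In both members H9-C7 forms, B9-H9 breaks and C7-N4 drops to a single bond. On each side the changed group stands directly on N4, an atom whose bonds change, and next to C7 and B9. In the 3-chlorophenyl member a ring carbon is the atom bonded to N4, and the chlorine stands on a ring carbon two bonds from it. In the (methoxycarbonyl)methyl member a methylene carbon is the atom bonded to N4, and the ester group stands on that carbon.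

The structures of reactants and products were optimised once, at B3LYP-D3(BJ)/def2-SVP, and their harmonic frequencies come from that level too; a reaction energy is, for both members, the difference between the reactant and the product, each at its lowest located minimum, left-hand side subtracted from right-hand side; the level B3LYP-D3(BJ)/def2-SVP and the gas phase are common to the four reaction energies; lower means more negative or less positive, and a lower member is named only where the two differ by more than 1.0 kcal/mol; free energy is meant at 298.15 K, with each molecule as an ideal gas at 1 atm.

For the reaction energy in electronic energy the calculation returns -37.9 kcal/mol for the 3-chlorophenyl member and -37.0 kcal/mol for the (methoxycarbonyl)methyl member: a difference of 0.9 kcal/mol, too close to call.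

In free energy the reaction energy of the 3-chlorophenyl member is -38.3 kcal/mol and that of the (methoxycarbonyl)methyl member -37.2 kcal/mol; the two differ by 1.1 kcal/mol, with the 3-chlorophenyl member the lower.

The difference, the (methoxycarbonyl)methyl member's reaction energy less the 3-chlorophenyl member's, is itself a reaction energy: that of a formal exchange, the (methoxycarbonyl)methyl member's reaction run forwards and the 3-chlorophenyl member's run backwards.

On going from electronic energy to free energy the reaction energy of the 3-chlorophenyl member shifts by -0.4 kcal/mol, the one of the (methoxycarbonyl)methyl member by -0.2 kcal/mol: the difference goes from +0.9 kcal/mol to +1.1 kcal/mol, a change of 0.2 kcal/mol.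

Within the class (115 counted pairs from 80 reactions), the median shift of a reaction energy is 2.0 kcal/mol in size, the median change of a difference 0.6 kcal/mol; eight in ten differences change by 1.2 kcal/mol or less; 79 pairs can be ranked in electronic energy, and in free energy the ranking is unchanged in 63, reversed in none and lost, as too close, in 16; this pair was itself counted.

In the case of one more pair from this class, the difference in free energy can be put equal to the one in electronic energy, a rule that is off by 1.2 kcal/mol or less eight times out of ten; in 63 of the 79 ranked pairs the lower member stays the same; one reaction energy alone shifts by 2.0 kcal/mol in the median, at least double the 0.6 kcal/mol of a difference; the counts compare one setting with the other and give no verdict on the harmonic treatment.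

This pair's own difference changes by 0.2 kcal/mol between the two settings, within the rule's 1.2 kcal/mol; in electronic energy no lower member can be named, while in free energy the 3-chlorophenyl member lies lower.

How often such an estimate holds was counted on some computed cases of the class; for further cases it may hold less often.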